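On the labelled drawing `CC(=O)[N-:5][N+:1](C)=[CH2:9].CCC[CH:6]=[CH2:2]>>CCC[C@@H:6]1[CH2:9][N:1](C)[N:5](C(C)=O)[CH2:2]1`, the bonds to work on are C9-C6, N5-C2, C9-N1 and C6-C2. As drawn, from left to right, this step is a 1,3-dipolar cycloaddition of an azomethine imine to an alkene. The azomethine imine carries a formal plus charge on N1, which also bears a methyl group, and a formal minus charge on N5, which bears an acetyl group. C9 is a methylene carbon double-bonded to N1. The alkene is a five-carbon chain with its double bond at the end: C2 is the methylene end, and C6 carries a hydrogen and the propyl group. C9-C6 forms and N5-C2 forms. C9-N1 drops to a single bond, and C6-C2 drops to a single bond. The product is a neutral five-membered ring of C6, C9, N1, N5 and C2, with its two nitrogens side by side. C6 is a stereocentre in the product, drawn with one configuration, and C9 and C2 are methylene groups, each bonded to C6. All barriers rest on electronic energies from B3LYP-D3(BJ)/def2-SVP; the structures are the gas-phase ones throughout, and a solvent model is laid on them in single-point calculations; every barrier is taken from the separated molecules. For this step the calculation gives a barrier of 7.6 kcal/mol in the gas phase and of 8.7 kcal/mol in a conductor-like polarizable continuum model of toluene: the change of medium shifts the barrier by +1.1 kcal/mol. Taking the 222 counted steps of the class together, the shift of the barrier has +1.6 kcal/mol as its median and +0.8 kcal/mol to +2.6 kcal/mol as the span of eight in ten; this step belongs to those counted and lies within that span. When a further step of the class is taken up, the class's rule gives that step's barrier in the conductor-like model of toluene as the one in the gas phase plus 1.6 kcal/mol; the margin on that is 1.0 kcal/mol (so far does the span reach from its median); the margin takes up the spread of the shift: how near a continuum model comes to a real solvent is another matter; with 1.0 kcal/mol of margin on 1.6 kcal/mol, eight cases of ten share the sign of the shift, while its size runs from +0.8 kcal/mol to +2.6 kcal/mol. Taking this step as the case, 7.6 kcal/mol plus 1.6 kcal/mol is 9.2 kcal/mol; computed in the conductor-like model of toluene, the barrier is 8.7 kcal/mol, a distance of 0.5 kcal/mol, inside the margin; without the 1.6 kcal/mol of the rule the gap is 1.1 kcal/mol.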